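Start with the groups around the reacting atoms in `C=[C:9](/[CH:3]=[C:5](/N)[N:4]=[CH2:1])[CH2:6]C>>C=[C-:9]/[CH:3]=[C:5](/N)[N+:4](=[CH2:1])[CH2:6]C`. On the left, C9 carries a terminal methylene and an ethyl group, joined through its methylene carbon C6, and C9 is bonded to the CH carbon C3. C3 is double-bonded to C5, which bears an amino group and the nitrogen N4. N4 in turn has a double bond to the methylene end C1. On the right, the ethyl group stands on N4, which has a formal positive charge, and C9 has a formal negative charge. So C6-N4 forms and C6-C9 breaks, in the same step. As someone who plans reactions, I want to know two things about this carbon-to-nitrogen shift. How high is the saddle point? And how far does that number differ from one level to another?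

The saddle point and the minima on both sides were optimised at B3LYP-D3(BJ)/def2-SVP in the gas phase, and every other level here is a single point on those geometries. Barriers are counted from the minimum at the reactant end of the path; unless something else is named they are given in electronic energy, in the gas phase, at B3LYP-D3(BJ)/def2-SVP. On that footing, the calculation arrives at a barrier of 87.3 kcal/mol in electronic energy above the minimum at the reactant end of the path at B3LYP-D3(BJ)/def2-SVP in the gas phase. The step comes with a 46.7 kcal/mol reaction energy in electronic energy between the minima at the two ends of the path at B3LYP-D3(BJ)/def2-SVP in the gas phase.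

What happens when the dispersion term is left out and the basis set stays as it was? That leaves a barrier of 88.6 kcal/mol in electronic energy above the minimum at the reactant end of the path at B3LYP/def2-SVP//B3LYP-D3(BJ)/def2-SVP in the gas phase. Beside it stands a 47.2 kcal/mol reaction energy in electronic energy between the minima at the two ends of the path at B3LYP/def2-SVP//B3LYP-D3(BJ)/def2-SVP in the gas phase. At B3LYP-D3(BJ)/def2-SVP, in electronic energy, the D3(BJ) dispersion term lowers the barrier, counted from the minimum at the reactant end of the path, by 1.3 kcal/mol.

Next I change functional and basis set in one move. The saddle point now comes out with a barrier of 93.8 kcal/mol in electronic energy above the minimum at the reactant end of the path at M06-2X/def2-TZVP//B3LYP-D3(BJ)/def2-SVP in the gas phase. The step has a 47.2 kcal/mol reaction energy in electronic energy between the minima at the two ends of the path at M06-2X/def2-TZVP//B3LYP-D3(BJ)/def2-SVP in the gas phase. Set against B3LYP-D3(BJ)/def2-SVP, M06-2X/def2-TZVP//B3LYP-D3(BJ)/def2-SVP raises the barrier, counted from the minimum at the reactant end of the path, by 6.4 kcal/mol, both in electronic energy in the gas phase.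

The last level keeps that basis set and brings in another functional. Here the shift of the ethyl group faces a barrier of 95.4 kcal/mol in electronic energy above the minimum at the reactant end of the path at ωB97M-V/def2-TZVP//B3LYP-D3(BJ)/def2-SVP in the gas phase. With it comes a 50.5 kcal/mol reaction energy in electronic energy between the minima at the two ends of the path at ωB97M-V/def2-TZVP//B3LYP-D3(BJ)/def2-SVP in the gas phase. Set against B3LYP-D3(BJ)/def2-SVP, ωB97M-V/def2-TZVP//B3LYP-D3(BJ)/def2-SVP raises the barrier, counted from the minimum at the reactant end of the path, by 8.1 kcal/mol, both in electronic energy in the gas phase.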